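`[H]/N=C(/C[NH:3][CH:1](C)[CH3:2])[C:9]#[N:4]`

Notes to self on the ring where everything happens: at the saddle point the reacting atoms N3, C1, C2, H2, N4 and C9 form a ring of six atoms. The whole step is `[H]/N=C(/C[NH:3][CH:1](C)[CH3:2])[C:9]#[N:4]>>C[CH:1]=[CH2:2].[H]/N=C1/C[NH:3]/[C:9]1=[N:4]\[H]`.

Reading the reactant `[H]/N=C(/C[NH:3][CH:1](C)[CH3:2])[C:9]#[N:4]`: N3 is a secondary amine that carries an isopropyl group through C1, and C2 is one of the methyl carbons of that group, bearing H2. On its other side N3 is linked through a methylene to the imine carbon, and that carbon holds the cyano group C9-N4.

What has to change, bond by bond. C1-N3 breaks and C2-H2 breaks, while C1-C2 rises to a double bond; these three changes set propene free, `C[CH:1]=[CH2:2]`. H2 goes over to the nitrile nitrogen, where N4-H2 forms. N3 attacks the nitrile carbon, where N3-C9 forms. C9-N4 drops to a double bond. C9 is already joined to the imine carbon, so a ring closes, and the other product `[H]/N=C1/C[NH:3]/[C:9]1=[N:4]\[H]` is a four-membered ring with two exocyclic imine groups.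

The saddle point and the minima on both sides of it were optimised at B3LYP-D3(BJ)/def2-SVP in the gas phase; the two other levels are single points on those structures.

Questions for later: how high is this barrier? How does the number differ when the level is changed? And what is the energy of the product side?

Convention before any energy: what follows is electronic energy at B3LYP-D3(BJ)/def2-SVP in the gas phase wherever nothing else is named, with each barrier counted from the minimum at the reactant end of the path.

Shifts come next, the same functional without its correction term to begin with: in electronic energy in the gas phase, the change from B3LYP-D3(BJ)/def2-SVP to B3LYP/def2-SVP//B3LYP-D3(BJ)/def2-SVP raises the barrier, counted from the minimum at the reactant end of the path, by 1.5 kcal/mol. Then the third level: in electronic energy in the gas phase, the change from B3LYP-D3(BJ)/def2-SVP to ωB97M-V/def2-TZVP//B3LYP-D3(BJ)/def2-SVP raises the barrier, counted from the minimum at the reactant end of the path, by 6.3 kcal/mol.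

Now the barriers themselves, in the same order of levels: the barrier in electronic energy above the minimum at the reactant end of the path in the gas phase, always with the saddle point and the minima on both sides as optimised at B3LYP-D3(BJ)/def2-SVP, comes to 75.3 kcal/mol at B3LYP-D3(BJ)/def2-SVP, 76.8 kcal/mol at B3LYP/def2-SVP and 81.6 kcal/mol at ωB97M-V/def2-TZVP.

Reaction energies get their own paragraph. The geometry's own level yields a reaction energy of 26.0 kcal/mol in electronic energy between the minima at the two ends of the path at B3LYP-D3(BJ)/def2-SVP in the gas phase. The second level has a reaction energy of 25.0 kcal/mol in electronic energy between the minima at the two ends of the path at B3LYP/def2-SVP//B3LYP-D3(BJ)/def2-SVP in the gas phase. The third level comes out with a reaction energy of 27.5 kcal/mol in electronic energy between the minima at the two ends of the path at ωB97M-V/def2-TZVP//B3LYP-D3(BJ)/def2-SVP in the gas phase.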